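The question: which bonds does the step `[CH2:3]=[N+:4]=[N-:5].COc1cccc(C[C:1]#[CH:7])c1>>COc1cccc(C[C:1]2=[CH:7][CH2:3][N:4]=[N:5]2)c1` make and break, and what barrier belongs to it? As drawn, from left to right, this step is a 1,3-dipolar cycloaddition of a diazo compound to an alkyne. Two bonds form, C3-C7 and N5-C1, and the drawing marks none as breaking. C3-N4 drops to a single bond. C7-C1 is a triple bond in the alkyne and a double bond in the product. Diazomethane, `[CH2:3]=[N+:4]=[N-:5]`, is a chain of three atoms: C3 is its methylene end, N4 in the middle bears the formal positive charge, and N5 at the other end bears the formal negative charge. The alkyne `[CH:7]#[C:1]Cc1cccc(OC)c1` is terminal: C7, the partner of C3, carries one hydrogen, and C1, the partner of N5, carries a methylene group that links it to a benzene ring with a methoxy group meta to that link. In the product `COc1cccc(C[C:1]2=[CH:7][CH2:3][N:4]=[N:5]2)c1`, C1, C7, C3, N4 and N5 make up a five-membered ring, and both formal charges are gone. The barriers told here are electronic energies, all at B3LYP-D3(BJ)/def2-SVP; every structure stays as optimised in the gas phase; a solvent model changes the energy alone; as its zero a barrier has the separated molecules. This step has a barrier of 14.5 kcal/mol in a conductor-like polarizable continuum model of acetonitrile and one of 13.4 kcal/mol in the SMD (solvation model based on density) continuum model of acetonitrile; that makes a shift of -1.1 kcal/mol. Looking at all 520 counted steps of this class, a median shift of -0.8 kcal/mol is found, and a span of -1.3 kcal/mol to -0.2 kcal/mol for eight of ten; this step belongs to those counted and lies within that span. For a further step that belongs to this class, take 0.8 kcal/mol off the value in the conductor-like model of acetonitrile, and the result estimates that step's barrier in the SMD model of acetonitrile, in most cases within 0.6 kcal/mol, the span's greatest distance from the median; no error of a continuum model is in that margin, only the spread of the shift; at 0.6 kcal/mol the margin is over half of the median's 0.8 kcal/mol: the rule says which way the barrier shifts rather than how far. Worked through for this step, 14.5 kcal/mol less 0.8 kcal/mol equals 13.7 kcal/mol, beside 13.4 kcal/mol computed in the SMD model of acetonitrile; the two lie 0.3 kcal/mol apart, inside the margin; had nothing been taken off, 1.1 kcal/mol would lie between the two.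

How often such an estimate holds was counted on some computed cases of the class; for further cases it may hold less often.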